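Which bonds have to be made and broken in `COC(OC)[C:1]1=[CH:7][CH:4]=[CH:9][CH2:2][S:8]1>>COC(OC)[C:1](/[CH:7]=[CH:4]\[CH:9]=[CH2:2])=[S:8]`, how high is the barrier of this step, and what does that say for a next step of its class?

The step drawn here, read from left to right, is a six-electron ring opening of a 2H-thiopyran, in which the bond from sulfur to the saturated ring carbon breaks, to an open-chain thiocarbonyl compound with a cis middle double bond.

S8-C2 breaks, and the remaining changes are changes of bond order between atoms already joined. The reactant is a six-membered ring running S8, C1, C7, C4, C9, C2 and back to S8. S8 has two single bonds in the ring, one to C1 and one to C2. C1 carries the dimethoxymethyl group and a double bond to C7, and C4-C9 is the ring's other double bond. C7, C4 and C9 each carry one hydrogen, and C2 is a methylene carbon. In the open chain, S8-C1 rises to a double bond and C7-C1 drops to a single bond. C4-C7 rises to a double bond, C9-C4 drops to a single bond and C2-C9 rises to a double bond. S8 is now a terminal thiocarbonyl sulfur on C1, which still bears the dimethoxymethyl group, and C2 is a methylene end.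

Geometries from B3LYP-D3(BJ)/def2-SVP; on them electronic energies in the gas phase, barriers from the reactant at its lowest located minimum.

This step's barrier reads 34.4 kcal/mol at M06-2X/def2-TZVP and 35.4 kcal/mol at ωB97M-V/def2-TZVP, a move by +1.0 kcal/mol.

The moves of 290 steps computed alike in its class have the median +1.2 kcal/mol; eight of ten of those steps lie between +0.8 kcal/mol and +1.4 kcal/mol: this step lies inside that span.

For a next step of this class computed alike, add the class's median to its barrier at M06-2X/def2-TZVP and allow 0.4 kcal/mol either way for the barrier at ωB97M-V/def2-TZVP: among the steps counted the allowance covered eight of ten or more.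

This step's own barriers, 34.4 kcal/mol at M06-2X/def2-TZVP and 35.4 kcal/mol at ωB97M-V/def2-TZVP, differ by 1.0 kcal/mol; with the median added the sum reads 35.6 kcal/mol and misses by 0.2 kcal/mol: within the allowance.

This step is itself among the 290 steps counted.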